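`[CH:2]#[N+:3][CH2-:4].C1CC1[N:6]=[CH2:9]>>C1CC1[N:6]1[CH2:4][N:3]=[CH:2][CH2:9]1`

`C[C:2]#[N+:3][CH2-:4].C1CC1[N:6]=[CH2:9]>>C[C:2]1=[N:3][CH2:4][N:6](C2CC2)[CH2:9]1`

The two reactions shown share their class: either one, taken from left to right as drawn, is a 1,3-dipolar cycloaddition of a nitrile ylide to an imine.

Both reactions start from the same imine, with a cyclopropyl group on N6 and a double bond between N6 and C9. Its partner on the left-hand side is a nitrile ylide, the chain C2, N3, C4, with a triple bond at its C2 end, a positive formal charge on N3 and a negative one on C4. The right-hand side of each reaction is one neutral molecule built around a five-membered ring. That ring runs C2, N3, C4, N6, C9 and back to C2. Two bonds form, C2-C9 and C4-N6, and C9-N6 drops to a single bond. The triple bond of the ylide stands as a double bond in the ring, and both formal charges are gone. The hydrogen member has a hydrogen atom on C2 and the methyl member a methyl group there, on both sides: the changed group sits directly on an atom whose bonds change.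

What is compared throughout is the electronic reaction energy at B3LYP-D3(BJ)/def2-SVP; for both members the reaction energy is taken between the separate, relaxed molecules of the two sides, right-hand side less left-hand side; lower means further towards the negative; at 1.0 kcal/mol or less apart, two reaction energies are too close to call; the four numbers rest on the structures optimised in the gas phase. The reaction energies in the gas phase are -61.7 kcal/mol (the hydrogen member) and -63.5 kcal/mol (the methyl member): a difference of 1.8 kcal/mol, and the methyl member lies lower. For the reaction energy in a conductor-like polarizable continuum model of acetonitrile the calculation returns -59.9 kcal/mol for the hydrogen member and -62.3 kcal/mol for the methyl member; the difference comes to 2.4 kcal/mol, and the lower value belongs to the methyl member. The methyl member's reaction energy less the hydrogen member's equals the energy of an exchange on paper, in which the methyl member's reaction runs forwards and the hydrogen member's backwards. Putting the conductor-like model of acetonitrile in place of the gas phase shifts the hydrogen member's reaction energy by +1.8 kcal/mol and the methyl member's by +1.2 kcal/mol: the difference goes from -1.8 kcal/mol to -2.4 kcal/mol, a change of 0.6 kcal/mol. The count for this class covers 41 pairs built from 41 reactions: this change of medium shifts a reaction energy by 1.6 kcal/mol and the difference within a pair by 0.4 kcal/mol, median sizes; in eight pairs out of ten the difference changes by at most 0.8 kcal/mol; of 35 pairs with a lower member in the gas phase, that member is still the lower in the conductor-like model of acetonitrile in 35, the other one in none, and the call is too close in none; this pair is one of the pairs counted for the class. For a pair of the class that was not counted, the difference in the gas phase serves as the estimate in the conductor-like model of acetonitrile, to within 0.8 kcal/mol eight times out of ten; of the 35 ranked pairs the ranking survives in 35; a difference changes by 0.4 kcal/mol in the median, a reaction energy on its own shifts by 1.6 kcal/mol: at least twice as much; agreement between the two settings is counted; the accuracy of the continuum model is a separate matter. In this pair the difference changes by 0.6 kcal/mol, within the rule's 0.8 kcal/mol; the ranking is the same both times: the methyl member lies lower in the gas phase and in the conductor-like model of acetonitrile.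

How often such an estimate holds was counted on some computed cases of the class; for further cases it may hold less often.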